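`CC(=O)O[C@H:3](C)/[CH:1]=[CH:5]\[CH:9]=[CH2:7]`

The bonds that have to be made and broken, H3-C7 and H3-C3, are read off the reaction as drawn: `CC(=O)O[C@H:3](C)/[CH:1]=[CH:5]\[CH:9]=[CH2:7]>>CC(=O)O/[C:3](C)=[CH:1]/[CH:5]=[CH:9]\[CH3:7]`. The step drawn here, read from left to right, is a [1,5]-sigmatropic hydrogen shift. The reactant, `[CH2:7]=[CH:9]/[CH:5]=[CH:1]\[C@@H:3](C)OC(C)=O`, is an open-chain ester of acetic acid. Its alcohol-side oxygen is bonded to C3, a stereocentre with four different partners: that oxygen, a methyl group, the hydrogen H3 and the alkene carbon C1. From C1 runs a chain of four carbon atoms, C1, C5, C9 and C7, drawn with double bonds between C1 and C5 and between C9 and C7, and a single bond between C5 and C9. The chain stops at C7, a methylene end. Across the C1-C5 double bond, C3 and C9 stand cis as drawn. H3 starts on C3 and ends on C7, the two termini of a run of five carbon atoms. Along that run, C3-C1 rises to a double bond, C1-C5 drops to a single bond, C5-C9 rises to a double bond, and C9-C7 drops to a single bond. The ester group and the methyl group on C3 stay attached as drawn. In the product, `[CH3:7]/[CH:9]=[CH:5]\[CH:1]=[C:3](/C)OC(C)=O`, C3 bears the oxygen, the methyl group and its new double bond to C1, and it is no longer a stereocentre. C7 has become a methyl group through the former H3. Across the new C3-C1 double bond, the oxygen stands trans to C5, and across the new C5-C9 double bond, C1 and C7 stand cis. Geometries from B3LYP-D3(BJ)/def2-SVP; on them electronic energies in the gas phase, barriers from the reactant at its lowest located minimum. 37.0 kcal/mol at B3LYP/def2-SVP, 34.9 kcal/mol at B3LYP-D3(BJ)/def2-SVP: this step's barrier moves by -2.1 kcal/mol between the two. Its class, 502 steps computed alike, has a median of -1.2 kcal/mol for that change, with eight of ten from -2.9 kcal/mol to +0.6 kcal/mol: this step lies inside that span. The barrier at B3LYP/def2-SVP with the class's median added came within 1.8 kcal/mol of the barrier at B3LYP-D3(BJ)/def2-SVP in eight of ten or more of these steps: allow for as much on a next step of the class. Tried on this step: 35.8 kcal/mol expected, 34.9 kcal/mol found at B3LYP-D3(BJ)/def2-SVP: off by 0.9 kcal/mol, inside the allowance.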